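Let us start with the bonds in `C[N+:6]([C-:8](C1CCCC1)[CH:9]=[CH2:3])=[CH2:5]>>C[N:6]1[C:8](C2CCCC2)=[CH:9][CH2:3][CH2:5]1`. C5-C3 forms, and that is the one new bond we have to make; no bond is drawn as breaking. Around it the drawing rearranges: C9-C3 drops to a single bond, N6-C5 drops to a single bond, and C8-C9 rises to a double bond. The step drawn here, read from left to right, is a 1,5-electrocyclisation of a C-vinyl azomethine ylide.

Now we look at what sits on these atoms. N6 carries a methyl group and the formal positive charge. C8 carries the cyclopentyl group and the formal negative charge. C3 and C5 are both unsubstituted methylene ends. The product holds a new five-membered ring, with the methyl group on its nitrogen.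

So we have some questions on the board. How far apart are the two methylene ends at the transition state? How far has the new bond come there, and what have the drawn double bonds done meanwhile? What charge do the two ends carry? How high is the climb, and where does the step end?

We go to the saddle point, which has a single imaginary frequency of 399i cm-1. The optimised structure there has C5-C3 at 2.46 Å at the transition state, and we set that against C5-C3 at 1.54 Å at the product end of the path. By bond order is meant the Wiberg bond order in the IAO basis, by charge the IAO charge, at B3LYP-D3(BJ)/def2-SVP. The new bond has a C5-C3 bond order of 0.43 at the transition state, and C5-C3 has made 30% of its change in bond order. Around it, the saddle point shows a C8-C9 bond order of 1.45, an N6-C5 bond order of 1.28 and a C9-C3 bond order of 1.47. Where on the path does that put us? The saddle point is early, and along the path the bonds change in one stage.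

What about the two ends themselves? They begin as C5 with a charge of -0.34 e at the reactant end of the path and C3 with a charge of -0.36 e. As they meet, we have C5 with a charge of -0.28 e at the transition state and C3 with a charge of -0.34 e.

Now for the energies: the level is M06-2X/def2-TZVP//B3LYP-D3(BJ)/def2-SVP in the gas phase and the energies are given in electronic energy, unless something else is named; a barrier is counted from the reactant at its lowest located minimum. The climb to the saddle point comes out as a barrier in electronic energy above the reactant at its lowest located minimum at M06-2X/def2-TZVP//B3LYP-D3(BJ)/def2-SVP in the gas phase that comes to 10.9 kcal/mol. The step ends with a -44.4 kcal/mol reaction energy in electronic energy between the separate, relaxed molecules of the two sides at M06-2X/def2-TZVP//B3LYP-D3(BJ)/def2-SVP in the gas phase.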